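`O=[S@:3](c1ccc(Cl)cc1)[O:1][CH2:4][C:8]#[CH:6]`

Five atoms make up the ring in which the bonds change: S3, O1, C4, C8 and C6. The 4-chlorophenyl member draws it as `O=[S@:3](c1ccc(Cl)cc1)[O:1][CH2:4][C:8]#[CH:6]>>O=[S@@:3](c1ccc(Cl)cc1)([CH:6]=[C:8]=[CH2:4])=[O:1]`.

Which bonds change in this ring? C6-S3 forms and C4-O1 breaks in the same step. C8-C4 rises to a double bond, O1-S3 rises to a double bond, and C6-C8 drops from a triple to a double bond. The three carbons C4, C8 and C6 stay in one row. In the reactant the row is tied to oxygen through C4, and in the product it is tied to sulfur through C6.

What differs from member to member? Only the group on S3, and that group is bonded directly to one of the five reacting atoms. Four members have a benzene ring on S3, with a further group at the opposite ring position: the 4-chlorophenyl, 4-methoxyphenyl and 4-acetylphenyl members, and the 4-nitrophenyl member, `[CH:6]#[C:8][CH2:4][O:1][S@@:3](=O)c1ccc([N+](=O)[O-])cc1`. Three members have a saturated carbon on S3. In the tert-butyl member, `[CH:6]#[C:8][CH2:4][O:1][S@:3](=O)C(C)(C)C`, that carbon bears three methyl groups. In the methoxymethyl member it bears one oxygen, and in the 1,3-dioxolan-2-yl member, `[CH:6]#[C:8][CH2:4][O:1][S@@:3](=O)C1OCCO1`, it bears two oxygens. The cyano member stands in a group of its own, with a carbon on S3 that is triple-bonded to nitrogen: `C#CCO[S@@](=O)C#N`.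

How high is the climb in each member? Energies enter here, and barriers are counted from the reactant at its lowest located minimum; unless something else is named they are given in electronic energy, in the gas phase, at ωB97M-V/def2-TZVP//B3LYP-D3(BJ)/def2-SVP. Start with two neighbours from different groups: the barrier in electronic energy above the reactant at its lowest located minimum at ωB97M-V/def2-TZVP//B3LYP-D3(BJ)/def2-SVP in the gas phase for the 4-chlorophenyl member, 28.2 kcal/mol, and that for the tert-butyl member, 27.9 kcal/mol, are about the same. Now set the cyano group beside the methoxymethyl group: the barrier in electronic energy above the reactant at its lowest located minimum at ωB97M-V/def2-TZVP//B3LYP-D3(BJ)/def2-SVP in the gas phase for the methoxymethyl member, 27.5 kcal/mol, is lower than that for the cyano member, 37.5 kcal/mol. Another pair joins a benzene ring and a saturated carbon: the barrier in electronic energy above the reactant at its lowest located minimum at ωB97M-V/def2-TZVP//B3LYP-D3(BJ)/def2-SVP in the gas phase for the 4-methoxyphenyl member, 27.6 kcal/mol, is lower than that for the 1,3-dioxolan-2-yl member, 29.0 kcal/mol. The remaining pair has a benzene ring on S3 in both members: the barrier in electronic energy above the reactant at its lowest located minimum at ωB97M-V/def2-TZVP//B3LYP-D3(BJ)/def2-SVP in the gas phase for the 4-acetylphenyl member, 28.1 kcal/mol, and that for the 4-nitrophenyl member, 28.5 kcal/mol, are about the same. Across all eight members the calculation spans a range of 10.0 kcal/mol between the lowest and the highest value of the barrier in electronic energy above the reactant at its lowest located minimum at ωB97M-V/def2-TZVP//B3LYP-D3(BJ)/def2-SVP in the gas phase in the series.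

How does the product stand against the reactant in each member? Among the members with a benzene ring on S3, the calculation has a reaction energy for the 4-methoxyphenyl member of -14.9 kcal/mol in electronic energy between the separate, relaxed molecules of the two sides at ωB97M-V/def2-TZVP//B3LYP-D3(BJ)/def2-SVP in the gas phase, a reaction energy for the 4-chlorophenyl member of -14.4 kcal/mol in electronic energy between the separate, relaxed molecules of the two sides at ωB97M-V/def2-TZVP//B3LYP-D3(BJ)/def2-SVP in the gas phase and a reaction energy for the 4-acetylphenyl member of -14.1 kcal/mol in electronic energy between the separate, relaxed molecules of the two sides at ωB97M-V/def2-TZVP//B3LYP-D3(BJ)/def2-SVP in the gas phase. The fourth ring carries a reaction energy for the 4-nitrophenyl member of -13.8 kcal/mol in electronic energy between the separate, relaxed molecules of the two sides at ωB97M-V/def2-TZVP//B3LYP-D3(BJ)/def2-SVP in the gas phase. With a saturated carbon on S3 come a reaction energy for the methoxymethyl member of -15.1 kcal/mol in electronic energy between the separate, relaxed molecules of the two sides at ωB97M-V/def2-TZVP//B3LYP-D3(BJ)/def2-SVP in the gas phase, a reaction energy for the tert-butyl member of -14.3 kcal/mol in electronic energy between the separate, relaxed molecules of the two sides at ωB97M-V/def2-TZVP//B3LYP-D3(BJ)/def2-SVP in the gas phase and a reaction energy for the 1,3-dioxolan-2-yl member of -12.9 kcal/mol in electronic energy between the separate, relaxed molecules of the two sides at ωB97M-V/def2-TZVP//B3LYP-D3(BJ)/def2-SVP in the gas phase. The group with the triple bond brings a reaction energy for the cyano member of -10.1 kcal/mol in electronic energy between the separate, relaxed molecules of the two sides at ωB97M-V/def2-TZVP//B3LYP-D3(BJ)/def2-SVP in the gas phase. Does the reaction energy go along with the barrier here?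

Among the eight members, in every pair that differs in both, the lower barrier in electronic energy above the reactant at its lowest located minimum at ωB97M-V/def2-TZVP//B3LYP-D3(BJ)/def2-SVP in the gas phase goes with the lower reaction energy between the separate, relaxed molecules of the two sides.

Now the bonds themselves. Bond order comes in here: the bond orders are of Wiberg's kind, in the IAO basis, at B3LYP-D3(BJ)/def2-SVP. Where on the path does the saddle point lie? The transition state is central in all eight members.

Which of the two drawn bonds has come further? Among the benzene rings, at the transition state of the 4-chlorophenyl member, C6-S3 is further along than C4-O1, and at the transition state of the 4-nitrophenyl member, C4-O1 is less advanced than C6-S3. Among the saturated carbons, at the transition state of the tert-butyl member, C6-S3 is further along than C4-O1, and at the transition state of the methoxymethyl member, C6-S3 is further along than C4-O1.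

How evenly do the two bonds change? The calculation assigns a synchronicity of 0.37 at the transition state of the 4-methoxyphenyl member, and the group with the triple bond has a synchronicity of 0.87 at the transition state of the cyano member. For the pair of bonds as a whole, on average the two forming and breaking bonds stand at 56% of their change in bond order at the transition state of the 1,3-dioxolan-2-yl member, and on average the two forming and breaking bonds stand at 47% of their change in bond order at the transition state of the cyano member.

What remains is one length, the carbon-oxygen distance in the ring. The members with a benzene ring on S3 show a C4-O1 distance of 1.54 Å at the transition state of the 4-methoxyphenyl member, a C4-O1 distance of 1.55 Å at the transition state of the 4-chlorophenyl member and a C4-O1 distance of 1.56 Å at the transition state of the 4-acetylphenyl member. The fourth ring shows a C4-O1 distance of 1.58 Å at the transition state of the 4-nitrophenyl member. With a saturated carbon on S3 come a C4-O1 distance of 1.55 Å at the transition state of the tert-butyl member, a C4-O1 distance of 1.58 Å at the transition state of the 1,3-dioxolan-2-yl member and a C4-O1 distance of 1.60 Å at the transition state of the methoxymethyl member. The group with the triple bond stands at a C4-O1 distance of 1.92 Å at the transition state of the cyano member. Does this distance at the transition state go along with the barrier here?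

Among the eight members, in every pair that differs in both, the lower barrier in electronic energy above the reactant at its lowest located minimum at ωB97M-V/def2-TZVP//B3LYP-D3(BJ)/def2-SVP in the gas phase goes with the shorter C4-O1 distance at the transition state; in two further pairs the barrier differs though that distance does not.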